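`Fc1cccc([C:4]#[CH:6])c1.C[S:1][OH:3]`

Two bonds must be made and one broken: C4-H3 and C6-S1 form, and O3-H3 breaks, as drawn in `Fc1cccc([C:4]#[CH:6])c1.C[S:1][OH:3]>>C[S@:1](/[CH:6]=[CH:4]/c1cccc(F)c1)=[O:3]`. As drawn, from left to right, this step is a syn addition of a sulfenic acid to an alkyne over five centres, giving the vinyl sulfoxide. The left side holds two partners. The first, `[CH:6]#[C:4]c1cccc(F)c1`, is a terminal alkyne on a benzene ring: C4 is bonded to the ring, C6 is the end carbon, and fluorine sits meta to the alkyne. The second, `C[S:1][OH:3]`, has a methyl group on S1, and S1 is bonded to O3, which carries H3. In the drawn product `C[S@@:1](=[O:3])/[CH:6]=[CH:4]/c1cccc(F)c1`, C6 is bonded to S1 and C4 to the former H3, S1-O3 has gone from a single to a double bond, and C4 and C6 are joined by a double bond where the alkyne has a triple bond. H3 is therefore the one atom that changes partners, moving from O3 to C4, and S1 gains a carbon neighbour in C6 while keeping its methyl group and O3. The drawing leaves open how high the path stands, where the transition state lies on it, and in what order the bonds change.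

The path is now followed from the reactant end to the product end. Throughout, by bond order is meant the Wiberg bond order in the IAO basis. For the energies, here the level is B3LYP-D3(BJ)/def2-SVP in the gas phase, energies are told in electronic energy and a barrier is measured from the complex of the two partners, save where something else is named. The atoms to watch are H3, C4, C6 and S1: the point at 24% of the stretch of the path in which the bonds change has an electronic energy at B3LYP-D3(BJ)/def2-SVP in the gas phase of 14.4 kcal/mol above the complex of the two partners, with 1.82 Å for C4-H3 (bond order 0.10), 2.61 Å for C6-S1 (0.16), 1.00 Å for O3-H3 (0.76).

Where does the transition state lie on the path? The transition state comes at 49% of the stretch of the path in which the bonds change. How high does it stand? The step has an 18.9 kcal/mol barrier above the complex of the two partners, in electronic energy at B3LYP-D3(BJ)/def2-SVP in the gas phase. Beside it stands a 20.8 kcal/mol barrier above the complex of the two partners, in electronic energy at ωB97M-V/def2-TZVP//B3LYP-D3(BJ)/def2-SVP in the gas phase. How much of their change in bond order have the three bonds made at that point? The three forming and breaking bonds have made 39% of their change in bond order at the transition state, on average: by that measure (under 40% early, over 60% late) it is early; where it lies on the way, in per cent of the stretch, is another measure.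

Do O3-H3 and C4-H3 change together or one after the other? Along the path O3-H3 and C4-H3 change together. And which of the two is further along at the transition state? At the transition state, O3-H3 and C4-H3 are about equally far along. Where along the stretch does each bond reach the midpoint of its change? O3-H3 is half changed at 52% of the stretch of the path in which the bonds change, C4-H3 is half changed at 52% of that stretch, and C6-S1 is half changed at 50% of that stretch. In the calculation, the path runs in one stage.

Beyond the transition state the bond to look at is O3-H3: the point at 77% of the stretch of the path in which the bonds change has an electronic energy at B3LYP-D3(BJ)/def2-SVP in the gas phase of 0.5 kcal/mol below the complex of the two partners, with 1.11 Å for C4-H3 (bond order 0.82), 2.04 Å for C6-S1 (0.75), 1.73 Å for O3-H3 (0.10). The point at 77% of that stretch is not the path's end: its energy stands 16.2 kcal/mol above the minimum at the product end of the path. The calculation gives a reaction energy of -16.7 kcal/mol between the minima at the two ends of the path, in electronic energy at B3LYP-D3(BJ)/def2-SVP in the gas phase. Oxidised sulfur needs a larger basis than def2-SVP. With the geometries unchanged, a better level, ωB97M-V/def2-TZVP, gives this step a reaction energy of -25.1 kcal/mol.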